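`Fc1ccccc1[C:8]#[N+:4][S-:9].c1coc([CH:6]=[CH2:7])n1`

One position changes here: the group on C6. I try six groups there: oxazol-2-yl, methoxy, methoxycarbonyl, carbamoyl, thiazol-2-yl and formyl. Everything else stays fixed.

I start with what all six share. I draw the oxazol-2-yl member as my model: `Fc1ccccc1[C:8]#[N+:4][S-:9].c1coc([CH:6]=[CH2:7])n1>>Fc1ccccc1[C:8]1=[N:4][S:9][C@@H:6](c2ncco2)[CH2:7]1`. The partner `Fc1ccccc1[C:8]#[N+:4][S-:9]` is the same in every member. Its chain runs through C8, N4 and S9, and C8 carries the fluorinated benzene ring. The other partner changes: `C=Cc1ncco1` here, `C=COC` in the methoxy member, `C=CC=O` in the formyl member.

Now I count bonds. Two bonds form: C8-C7 and S9-C6. C7-C6 drops to a single bond. C8-N4 is drawn triple in `Fc1ccccc1C#[N+][S-]` and double in `Fc1ccccc1C1=NS[C@@H](c2ncco2)C1`. No bond breaks outright. The drawn product carries a new five-membered ring with sulfur and nitrogen side by side.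

Where does the change sit? C7 bears only hydrogens in every member. The varied group stands on C6, the carbon that takes S9, and right next to C7. I sort the six by the atom joined to C6. In the formyl, methoxycarbonyl and carbamoyl members, that atom is a carbon doubly bonded to oxygen. In the oxazol-2-yl and thiazol-2-yl members, it is a ring carbon flanked by nitrogen and by oxygen or sulfur, respectively. In the methoxy member, it is an oxygen. That gives me three groups.

Two things are open. How high is each barrier? And what changes along with it? I settle the convention now: what follows is electronic energy at ωB97M-V/def2-TZVP on geometries from B3LYP-D3(BJ)/def2-SVP in the gas phase wherever nothing else is named, with each barrier counted from the separated molecules. I take the barriers in one go. For these six, in rising order of the barrier in electronic energy above the separated molecules at ωB97M-V/def2-TZVP//B3LYP-D3(BJ)/def2-SVP in the gas phase: the methoxycarbonyl member, 5.4 kcal/mol, and the formyl member, 5.7 kcal/mol, and the carbamoyl member, 5.8 kcal/mol, about the same; the oxazol-2-yl member, 7.1 kcal/mol, and the thiazol-2-yl member, 7.7 kcal/mol, about the same; the methoxy member, 9.5 kcal/mol. I note the whole spread as a range of 4.1 kcal/mol between the lowest and the highest value of the barrier in electronic energy above the separated molecules at ωB97M-V/def2-TZVP//B3LYP-D3(BJ)/def2-SVP in the gas phase in the series.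

One quantity at a time, then. Now the reaction energies. In rising order of the reaction energy in electronic energy between the separate, relaxed molecules of the two sides at ωB97M-V/def2-TZVP//B3LYP-D3(BJ)/def2-SVP in the gas phase: the carbamoyl member, -53.8 kcal/mol; the methoxycarbonyl member, -52.1 kcal/mol, and the formyl member, -51.5 kcal/mol, and the methoxy member, -51.3 kcal/mol, and the oxazol-2-yl member, -51.1 kcal/mol, and the thiazol-2-yl member, -51.1 kcal/mol, about the same.

I leave that order standing and turn to the bonds. How far have they come at the saddle point? Bond orders are Wiberg bond orders in the IAO basis, at B3LYP-D3(BJ)/def2-SVP. The transition state is early in all six members. I check one member from each of my three groups. On average the two forming bonds stand at 25% of their change in bond order at the transition state of the methoxy member. On average the two forming bonds stand at 24% of their change in bond order at the transition state of the formyl member. On average the two forming bonds stand at 26% of their change in bond order at the transition state of the oxazol-2-yl member.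

How evenly do the two bonds change? The calculation has a synchronicity of 0.77 at the transition state of the methoxy member, a synchronicity of 0.81 at the transition state of the formyl member and a synchronicity of 0.82 at the transition state of the oxazol-2-yl member. For the remaining three I read a synchronicity of 0.83 at the transition state of the thiazol-2-yl member, a synchronicity of 0.85 at the transition state of the carbamoyl member and a synchronicity of 0.87 at the transition state of the methoxycarbonyl member.

Now I want the lengths themselves, group by group. The three groups with a carbon doubly bonded to oxygen on C6 give 2.24 Å for C8-C7 and 2.78 Å for S9-C6 at the transition state of the methoxycarbonyl member, 2.24 Å for C8-C7 and 2.82 Å for S9-C6 at the transition state of the formyl member and 2.22 Å for C8-C7 and 2.80 Å for S9-C6 at the transition state of the carbamoyl member. The two ring groups give 2.21 Å for C8-C7 and 2.86 Å for S9-C6 at the transition state of the oxazol-2-yl member and 2.22 Å for C8-C7 and 2.85 Å for S9-C6 at the transition state of the thiazol-2-yl member. The group joined through oxygen gives 2.21 Å for C8-C7 and 2.97 Å for S9-C6 at the transition state of the methoxy member.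

I have all six pairs of distances in front of me. Does the S9-C6 distance go along with the barrier here?

Among the six members, in every pair that differs in both, the lower barrier in electronic energy above the separated molecules at ωB97M-V/def2-TZVP//B3LYP-D3(BJ)/def2-SVP in the gas phase goes with the shorter S9-C6 distance at the transition state; in one further pair the barrier differs though that distance does not.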